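Put furan and this trifluoromethyl imine together: which of the two ring-closing paths, exo or endo, comes with the smaller barrier, and by how much?

Here is the reaction as drawn, with the reacting atoms numbered: `o1[cH:4][cH:5][cH:1][cH:2]1.FC(F)(F)/[N:3]=[CH:8]/c1ccccc1>>FC(F)(F)[N:3]1[C@H:2]2O[C@H:4]([CH:5]=[CH:1]2)[C@H:8]1c1ccccc1`. Take the partners one at a time. The diene is furan, `o1[cH:4][cH:5][cH:1][cH:2]1`, a five-membered ring of one oxygen and four carbons. C4 and C2 are the two carbons joined to the oxygen, and C5 and C1 are the two inner carbons between them. The dienophile is `FC(F)(F)/[N:3]=[CH:8]/c1ccccc1`. Its carbon-nitrogen double bond, C8-N3, carries a phenyl group on C8 and a trifluoromethyl group on N3.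

Now draw the new connections. C4 bonds to C8 and C2 bonds to N3, so two bonds form, C4-C8 and C2-N3, and the reacting atoms make a ring of six: C4, C5, C1, C2, N3 and C8. In the drawn product, C8-N3 has dropped to a single bond, C4-C5 and C1-C2 have dropped to single bonds, and C5-C1 has risen to a double bond. The oxygen stays in place as a bridge between C2 and C4. C2 ends up bonded to the oxygen, C1, N3 and one hydrogen; C4 ends up bonded to the oxygen, C5, C8 and one hydrogen. The phenyl ring and the trifluoromethyl group take no part in the bond changes as drawn.

Both paths make exactly these bonds, and the same atoms end up joined to the same atoms. What separates them is the name, exo or endo. The exo product is `FC(F)(F)N1[C@@H]2C=C[C@@H](O2)[C@H]1c1ccccc1` and the endo product is `FC(F)(F)N1[C@@H]2C=C[C@@H](O2)[C@@H]1c1ccccc1`; read the two strings side by side and they differ only in the stereo mark at the carbon that holds the phenyl group.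

That leaves three things to settle. How far apart are the two barriers? How evenly do C4-C8 and C2-N3 come on in each path? And does the charge on N3 differ between the two transition states?

Two ground rules apply from here on. The setting, unless another is named: electronic energy, ωB97M-V/def2-TZVP//B3LYP-D3(BJ)/def2-SVP, the gas phase, with a barrier measured from the separated molecules. The bond orders are of Wiberg's kind, in the IAO basis and the charges are IAO charges, at B3LYP-D3(BJ)/def2-SVP.

Walk each path up to its transition state: where along the path does that structure lie? In the calculation, the transition state is central in both paths. Set the two structures side by side at the reacting carbons, and the two paths are about the same in the mean share of their change in bond order that the two forming bonds have made, the charge on C4, the charge on C2 and the charge on C8, all at the transition state.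

What about the products, set against the starting molecules? The reaction energy in electronic energy between the separate, relaxed molecules of the two sides at ωB97M-V/def2-TZVP//B3LYP-D3(BJ)/def2-SVP in the gas phase on the exo path, -2.6 kcal/mol, and that on the endo path, -3.4 kcal/mol, are about the same.

Now the climb to each transition state. From the exo path to the endo path the barrier in electronic energy above the separated molecules at ωB97M-V/def2-TZVP//B3LYP-D3(BJ)/def2-SVP in the gas phase goes up by 2.2 kcal/mol, from 22.1 kcal/mol to 24.3 kcal/mol. On that gap, the exo path is favoured over the endo path, of the paths computed.

What sets the two transition states apart? Take the new bonds. Synchronicity is the measure of how evenly the two forming bonds have moved. The synchronicity at the exo transition state, 0.86, is larger than that at the endo transition state, 0.76. Looking at the endo structure alone, C4-C8 is further along than C2-N3 at the endo transition state.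

Then the nitrogen, which carries the trifluoromethyl group and takes up the new bond to C2. The charge on N3 at the exo transition state, -0.37 e, is more positive than that at the endo transition state, -0.40 e.

Finally, for anyone who wants to see how the gap moves with the method, the barrier in electronic energy above the separated molecules at B3LYP-D3(BJ)/def2-SVP in the gas phase on the exo path, 20.8 kcal/mol, is lower than that on the endo path, 22.9 kcal/mol.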